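Which bonds have to be made and broken in `COC[C:3](COC)=[C:8]=O.C[C:5]#[CH:7]>>COC[C:3]1(COC)[C:8](=O)[CH:7]=[C:5]1C`, and how much does the barrier of this step depend on the kind of calculation?

As drawn, from left to right, this step is a [2+2] cycloaddition of a ketene with an alkyne to a cyclobutenone.

Two bonds have to be made, C3-C5 and C8-C7. Two bonds already present change as well: C3-C8 drops to a single bond, and C7-C5 drops from a triple to a double bond. Nothing breaks outright, and every atom of both molecules ends up in the product.

Start with the ketene, `COC[C:3](=[C:8]=O)COC`. C3 and C8 are joined by a double bond, and C8 carries a second double bond, to oxygen. C8 has two neighbours, C3 and that oxygen, and bears no hydrogen. C3 bears no hydrogen either: its other two bonds go to two identical methoxymethyl groups, each a methylene carbon joined to a methoxy oxygen.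

The partner, `[CH:7]#[C:5]C`, is propyne, a terminal alkyne. C5 and C7 are the two carbons of its triple bond. C5 carries the methyl group, and C7 carries the terminal hydrogen.

The labels fix the pairing. C3, the ketene carbon with the two methoxymethyl groups, is joined to C5, the alkyne carbon with the methyl group. C8, the ketene carbon with the oxygen, is joined to C7, the alkyne carbon with the hydrogen.

The product, `COC[C:3]1(COC)[C:8](=O)[CH:7]=[C:5]1C`, holds a new ring of four carbons, running C3, C8, C7, C5. C3 now has four carbon neighbours: its two methoxymethyl groups, C8 and C5. C8 is a ring ketone carbon, and the ring's double bond joins C7, with its hydrogen, to C5, with its methyl group.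

The geometries come from B3LYP-D3(BJ)/def2-SVP; the barriers, electronic energies in the gas phase, count from the separated molecules. +4.3 kcal/mol: by so much this step's barrier moves from B3LYP-D3(BJ)/def2-SVP, 20.4 kcal/mol, to B3LYP-D3(BJ)/def2-TZVP, 24.7 kcal/mol. The class's own record, 33 steps computed alike: a median move of +2.9 kcal/mol, eight of ten from +2.2 kcal/mol to +3.8 kcal/mol: this step lies over the upper end of that span. In eight of ten or more of these steps the class's median, added to the barrier at B3LYP-D3(BJ)/def2-SVP, gave the barrier at B3LYP-D3(BJ)/def2-TZVP to within 0.9 kcal/mol: on a next step of the class computed alike allow for that much. This step's own sum, 23.3 kcal/mol, misses its barrier at B3LYP-D3(BJ)/def2-TZVP by 1.4 kcal/mol: more than the allowance; with nothing added the two barriers lie 4.3 kcal/mol apart; this step is itself among the 33 steps counted.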